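Two neighbouring carbons carry all the oxygen in the reactant `C[O:8][C:9](O)(O)[CH:2](O)[OH:6]`, and the product is `C[O:8][C@@H:2](O)[C:9](O)(O)[OH:6]`. Sorted by what happens to the bonds, this step stands with steps that start from one molecule, from two public data sets, recomputed at one level, in which likewise two carbon-oxygen bonds form and two carbon-oxygen bonds break. The class takes in which changing bonds share an atom and leaves out all else in a structure; in size the members go up to 9 non-hydrogen atoms. In the reactant, C9 bears three oxygen substituents and no hydrogen: the methoxy oxygen O8 and two hydroxyl groups. Its neighbour C2 bears two hydroxyl groups and one hydrogen, and O6 is the oxygen of one of those hydroxyl groups. O8 is bonded to C9 and to a methyl carbon, the one carbon in the molecule outside the two-carbon chain. O6 is bonded to C2 and to a hydrogen. The reactant is a neutral, open-chain molecule with single bonds throughout, and no stereocentre is drawn in it. Four atoms react: C2, C9, O6 and O8. C9-O8 breaks and C2-O6 breaks; C2-O8 forms and C9-O6 forms. At the saddle point these four atoms make up a ring of four atoms. In the product, C9 bears three hydroxyl groups, and C2 bears the methoxy group, a hydroxyl group and a hydrogen. With C9 as its fourth substituent, C2 is now a stereocentre, and the product is drawn with one defined configuration there. The two barriers told here count from the minimum at the reactant end of the path; in this class one molecule passes through the saddle point; all at B3LYP-D3(BJ)/def2-SVP, geometries and harmonic frequencies too, as an ideal gas at 298.15 K and 1 atm. The Gibbs free energy of activation is the electronic barrier plus the changes in zero-point energy and thermal enthalpy, plus the entropy term, which is minus the temperature times the change in entropy. This step's barrier goes from 74.6 kcal/mol in electronic energy to 70.4 kcal/mol in free energy: by -4.2 kcal/mol. The entropy term alone comes to -1.0 kcal/mol: a single molecule keeps its translation and nearly all its rotation on the way to the saddle point. 127 steps counted for the class: a median correction of -3.5 kcal/mol, four in five between -4.9 kcal/mol and -2.6 kcal/mol; this step's correction lies inside that range. An estimate for a further step of the class: its electronic barrier with 3.5 kcal/mol taken off, give or take 1.4 kcal/mol; at least four counted steps in five bear that out. Checked on this step itself: 71.1 kcal/mol from the rule, 70.4 kcal/mol from the calculation, a distance of 0.7 kcal/mol, inside the margin.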